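`C[Se@:4](=[O:6])[C:1](C)(c1ccccc1)[CH3:8]`

The bonds to be made and broken are H8-O6, H8-C8 and C1-Se4, and you read them off the reaction as drawn: `C[Se@:4](=[O:6])[C:1](C)(c1ccccc1)[CH3:8]>>C[Se:4][OH:6].C[C:1](c1ccccc1)=[CH2:8]`. The step drawn here, read from left to right, is a selenoxide syn elimination.

What do you start from? The reactant `C[Se@:4](=[O:6])[C:1](C)([CH3:8])c1ccccc1` is a single molecule. Its selenium atom, Se4, carries a methyl group, a double bond to O6 and a single bond to C1. And what sits on C1? Beside Se4 you find a phenyl group, a methyl group and a further methyl carbon, labelled C8, and that carbon holds the reacting hydrogen, H8.

What happens to H8? It passes from C8 to O6: the H8-C8 bond breaks and the H8-O6 bond forms. The C1-Se4 bond breaks as well, Se4-O6 drops to a single bond, and C8-C1 rises to a double bond. Two molecules result. In `C[Se:4][OH:6]`, Se4 is bound to its methyl group and to a hydroxyl group made up of O6 and the former H8. The other product, `[CH2:8]=[C:1](C)c1ccccc1`, is an alkene, with the phenyl and methyl groups on C1 and with C8 as its methylene end.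

Barriers are heights above the reactant at its lowest located minimum; a solvent model enters by single points alone, on the geometries optimised in the gas phase; every barrier here is an electronic energy at B3LYP-D3(BJ)/def2-SVP. For this step a barrier of 16.8 kcal/mol in a conductor-like polarizable continuum model of acetonitrile stands beside one of 16.4 kcal/mol in the SMD (solvation model based on density) continuum model of acetonitrile, a shift of -0.4 kcal/mol with the change of model. In the class as counted, 148 steps, the same change of model shifts the barrier by -0.4 kcal/mol in the median, and by -0.7 kcal/mol to -0.1 kcal/mol in eight of ten; this step, itself counted, lies within that span. As for a further step of this class, to get the barrier in the SMD model of acetonitrile, take 0.4 kcal/mol off the one in the conductor-like model of acetonitrile, the margin being 0.3 kcal/mol, the span's greatest distance from the median; the margin is on the shift alone, not on how true either model is; the margin of this class is larger than half of its median shift (0.3 kcal/mol against 0.4 kcal/mol): in eight of ten counted steps the barrier shifts the same way, by -0.7 kcal/mol at one end and -0.1 kcal/mol at the other, so the class gives the direction and not the size. Put to this step, the rule gives 16.8 kcal/mol less 0.4 kcal/mol, or 16.4 kcal/mol: to the tenth the barrier computed in the SMD model of acetonitrile; had nothing been taken off, 0.4 kcal/mol would lie between the two. On the same geometries the more reliable ωB97M-V/def2-TZVP puts this step's gas-phase barrier 9.9 kcal/mol higher than B3LYP-D3(BJ)/def2-SVP does.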